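`F[B-:8](F)([CH2:2][CH:6]=[CH2:1])[N+:5](C1CC1)=[CH2:4]`

The ring in which the bonds change runs through six atoms, B8, C2, C6, C1, C4 and N5, in the reaction `F[B-:8](F)([CH2:2][CH:6]=[CH2:1])[N+:5](C1CC1)=[CH2:4]>>F[B:8](F)[N:5](C1CC1)[CH2:4][CH2:1][CH:6]=[CH2:2]`. As drawn, from left to right, this step is a transfer of the allyl group from boron to the imine carbon within the adduct of an allylborane with an imine, over a ring of six, giving an aminoborane. In the reactant, B8 carries two fluorine atoms, the allyl group through C2, and N5; the formal charges are negative on B8 and positive on N5. N5 also bears a cyclopropyl ring and is double-bonded to the methylene carbon C4, while C1 is the terminal methylene carbon of the allyl group. Comparing the two sides of the drawing, C1-C4 forms and C2-B8 breaks. C6-C2 rises to a double bond, C1-C6 drops to a single bond, and N5-C4 drops to a single bond. How long are the forming and breaking bonds at the saddle point, and how far has each come? The two end structures supply the reference distances, with a C2-B8 distance of 1.63 Å at the reactant end of the path and a C1-C4 distance of 1.54 Å at the product end of the path. The optimised chair saddle point has a single imaginary frequency of 370i cm-1 and lengths of 2.09 Å for C1-C4 and 1.81 Å for C2-B8 at the transition state. In what follows, by bond order is meant the Wiberg bond order in the IAO basis, by charge the IAO charge, at B3LYP-D3(BJ)/def2-SVP. C1-C4 stands at 44% of its change in bond order at the transition state, and C2-B8 stands at 31% of its change in bond order. The other ring bonds also carry part of the change, and the transition state has C6-C2 with a bond order of 1.31, C1-C6 with a bond order of 1.47 and N5-C4 with a bond order of 1.40. What of B8-N5, drawn single on both sides? That same structure has B8-N5 with a bond order of 0.85. Where does the saddle point lie between the two ends? The two forming and breaking bonds have made 37% of their change in bond order on average, and the transition state is early. Does an intermediate interrupt the passage? The path runs in one stage. How high is the climb? For the energies, unless something else is named, barriers are counted from the minimum at the reactant end of the path and given in electronic energy, in the gas phase, at ωB97M-V/def2-TZVP//B3LYP-D3(BJ)/def2-SVP. The calculation gives a barrier of 9.7 kcal/mol at ωB97M-V/def2-TZVP//B3LYP-D3(BJ)/def2-SVP in the gas phase, in electronic energy, above the minimum at the reactant end of the path. Where does the step end? The aminoborane lies at the far end of the path, with a reaction energy of -26.1 kcal/mol at ωB97M-V/def2-TZVP//B3LYP-D3(BJ)/def2-SVP in the gas phase, in electronic energy, between the minima at the two ends of the path.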